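`C1C[CH:2]=[CH:9][CH:1]=[CH:4]C1.N#C[C:6]#[CH:3]`

Start with the ring of six reacting atoms, class: C2, C9, C1 and C4 from the diene, C3 and C6 from the triple bond of the partner. Here is the reaction as drawn: `C1C[CH:2]=[CH:9][CH:1]=[CH:4]C1.N#C[C:6]#[CH:3]>>N#C[C:6]1=[CH:3][C@H:2]2CCC[C@@H:4]1[CH:1]=[CH:9]2`. What can you read off it? Two bonds form, C2-C3 and C4-C6. C9-C1 rises to a double bond, while C2-C9 and C1-C4 each drop to a single bond. C3-C6 goes in as a triple bond and comes out double, and the cyano group stays on C6. As drawn, from left to right, this step is a Diels-Alder reaction with an alkyne as the dienophile.

Now for the question of this lecture. One saddle point joins these structures, so how high is its barrier? And when you quote that barrier, which number do you mean? You need a convention before you can answer. Here the level is ωB97M-V/def2-TZVP//B3LYP-D3(BJ)/def2-SVP in the gas phase, energies are told in electronic energy and a barrier is measured from the separated molecules, save where something else is named. On that footing, the calculation arrives at a 21.3 kcal/mol barrier at ωB97M-V/def2-TZVP//B3LYP-D3(BJ)/def2-SVP in the gas phase, in electronic energy, above the separated molecules.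

What happens as you move on from the bare electronic energy? With zero-point energy included, you have a 22.3 kcal/mol barrier at ωB97M-V/def2-TZVP//B3LYP-D3(BJ)/def2-SVP in the gas phase, in electronic energy with zero-point energy, above the separated molecules. Enthalpy comes next, and here you find a 21.5 kcal/mol barrier at ωB97M-V/def2-TZVP//B3LYP-D3(BJ)/def2-SVP in the gas phase, in enthalpy, above the separated molecules. Seen as a shift, going from electronic energy to enthalpy at B3LYP-D3(BJ)/def2-SVP in the gas phase moves the barrier, counted from the separated molecules, by 0.2 kcal/mol: the two values count as about the same. And free energy? For this kind you get a 34.0 kcal/mol barrier at ωB97M-V/def2-TZVP//B3LYP-D3(BJ)/def2-SVP in the gas phase, in free energy (harmonic, 1 atm), above the separated molecules. As a shift, going from electronic energy to free energy (harmonic, 1 atm) at B3LYP-D3(BJ)/def2-SVP in the gas phase raises the barrier, counted from the separated molecules, by 12.7 kcal/mol.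

Then there are the soft vibrations. The treatment of low modes after Grimme places the entropy of each vibration between that of a harmonic oscillator and that of a free rotor, closer to the rotor the softer the vibration, while zero-point energy and enthalpy stay harmonic. With that treatment you read a 34.0 kcal/mol barrier at ωB97M-V/def2-TZVP//B3LYP-D3(BJ)/def2-SVP in the gas phase, in free energy (low modes after Grimme, 1 atm), above the separated molecules.

What about the standard state? Change it, and the harmonic treatment gives a 32.1 kcal/mol barrier at ωB97M-V/def2-TZVP//B3LYP-D3(BJ)/def2-SVP in the gas phase, in free energy (harmonic, 1 M), above the separated molecules. The treatment of low modes gives a 32.1 kcal/mol barrier at ωB97M-V/def2-TZVP//B3LYP-D3(BJ)/def2-SVP in the gas phase, in free energy (low modes after Grimme, 1 M), above the separated molecules.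

Now keep the geometries and change the level. The barrier in electronic energy above the separated molecules in the gas phase, always with the saddle point and the minima on both sides as optimised at B3LYP-D3(BJ)/def2-SVP, comes to 15.2 kcal/mol at B3LYP-D3(BJ)/def2-SVP, 22.6 kcal/mol at B3LYP/6-31G(d), 19.3 kcal/mol at M06-2X/6-311+G(d,p), 20.0 kcal/mol at ωB97X-D/def2-SVP and 21.3 kcal/mol at ωB97M-V/def2-TZVP. Now take each against the level of the geometries. Going from B3LYP-D3(BJ)/def2-SVP to B3LYP/6-31G(d)//B3LYP-D3(BJ)/def2-SVP, in electronic energy in the gas phase, raises the barrier, counted from the separated molecules, by 7.4 kcal/mol. Next, going from B3LYP-D3(BJ)/def2-SVP to M06-2X/6-311+G(d,p)//B3LYP-D3(BJ)/def2-SVP, in electronic energy in the gas phase, raises the barrier, counted from the separated molecules, by 4.1 kcal/mol. Then, going from B3LYP-D3(BJ)/def2-SVP to ωB97X-D/def2-SVP//B3LYP-D3(BJ)/def2-SVP, in electronic energy in the gas phase, raises the barrier, counted from the separated molecules, by 4.8 kcal/mol.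

And the continuum media? The barrier, counted from the separated molecules, moves by 0.7 kcal/mol on the way from the gas phase into a conductor-like polarizable continuum model of acetonitrile, at B3LYP-D3(BJ)/def2-SVP, in electronic energy: the two values count as about the same. Likewise, the barrier, counted from the separated molecules, moves by 0.7 kcal/mol on the way from the gas phase into the SMD (solvation model based on density) continuum model of acetonitrile, at B3LYP-D3(BJ)/def2-SVP, in electronic energy: the two values count as about the same. Turning to the other solvent, the barrier, counted from the separated molecules, moves by 0.3 kcal/mol on the way from the gas phase into a conductor-like polarizable continuum model of toluene, at B3LYP-D3(BJ)/def2-SVP, in electronic energy: the two values count as about the same. Finally, the barrier, counted from the separated molecules, moves by 0.2 kcal/mol on the way from the gas phase into the SMD (solvation model based on density) continuum model of toluene, at B3LYP-D3(BJ)/def2-SVP, in electronic energy: the two values count as about the same.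

Where does the step lead, then? The calculation has a -52.4 kcal/mol reaction energy at B3LYP-D3(BJ)/def2-SVP in the gas phase, in electronic energy, between the minima at the two ends of the path. The step ends with a -56.0 kcal/mol reaction energy at ωB97M-V/def2-TZVP//B3LYP-D3(BJ)/def2-SVP in the gas phase, in electronic energy, between the minima at the two ends of the path.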